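In `[CH2:4]=[O+:1][O-:3]` the methylene carbon C4 is joined to O1, which bears the formal positive charge, and O1 is joined to the terminal, negatively charged O3. In `O=C1CCC[CH:7]=[C:6]1F` the ring double bond C7-C6 lies next to the ketone carbon, and C6 carries the fluorine, whereas C7 carries a hydrogen and continues into the methylene chain. On the way to `O=C1CCC[C@@H:7]2[CH2:4][O:1][O:3][C@:6]12F` the bond C4-C7 forms and the bond O3-C6 forms, C4-O1 drops to a single bond, and C7-C6 drops to a single bond, so a five-membered ring with two adjacent oxygens is fused to the six-membered ring. The transition state has the exo shape. The forecaster reasoned that the three-atom partner is a high-energy, nucleophilic species that should react fastest with an electron-poor double bond. It reasoned that the ketone and the fluorine make this double bond electron-poor, so the barrier was expected to be small and positive, and the substituted C6 was expected to add somewhat to it. For the reaction energy the forecaster argued that two single bonds replace weak pi bonding, so a strong release of energy was expected. Energies now need a convention: barriers are counted from the separated molecules; unless something else is named they are given in electronic energy, in the gas phase, at ωB97M-V/def2-TZVP//B3LYP-D3(BJ)/def2-SVP. The saddle point has a barrier of -2.6 kcal/mol in electronic energy above the separated molecules at ωB97M-V/def2-TZVP//B3LYP-D3(BJ)/def2-SVP in the gas phase. On this height, the blind forecast of 6.0 kcal/mol for the barrier in electronic energy above the separated molecules at ωB97M-V/def2-TZVP//B3LYP-D3(BJ)/def2-SVP in the gas phase lies 8.6 kcal/mol over the calculated value. The product side shows a reaction energy in electronic energy between the separate, relaxed molecules of the two sides at ωB97M-V/def2-TZVP//B3LYP-D3(BJ)/def2-SVP in the gas phase that comes to -73.7 kcal/mol. The blind forecast of -50.0 kcal/mol for the reaction energy in electronic energy between the separate, relaxed molecules of the two sides at ωB97M-V/def2-TZVP//B3LYP-D3(BJ)/def2-SVP in the gas phase lies 23.7 kcal/mol over the calculated value. Next come the kinds of energy, one after another. With vibrations at their lowest level included, going from electronic energy to electronic energy with zero-point energy at B3LYP-D3(BJ)/def2-SVP in the gas phase raises the barrier, counted from the separated molecules, by 1.5 kcal/mol. The enthalpy of activation is the difference in heat content between the saddle point and its starting point, thermal energy included. For that step, going from electronic energy to enthalpy at B3LYP-D3(BJ)/def2-SVP in the gas phase moves the barrier, counted from the separated molecules, by 0.9 kcal/mol, which counts as about the same. The same saddle point then carries a barrier of 11.4 kcal/mol in free energy (harmonic, 1 atm) above the separated molecules at ωB97M-V/def2-TZVP//B3LYP-D3(BJ)/def2-SVP in the gas phase. With the other treatment of the low modes the calculation finds a barrier of 11.5 kcal/mol in free energy (low modes after Grimme, 1 atm) above the separated molecules at ωB97M-V/def2-TZVP//B3LYP-D3(BJ)/def2-SVP in the gas phase. Changing the standard state leads to a barrier of 9.5 kcal/mol in free energy (harmonic, 1 M) above the separated molecules at ωB97M-V/def2-TZVP//B3LYP-D3(BJ)/def2-SVP in the gas phase. The second question is from where the count begins. For the other starting point the climb comes out as a barrier of 2.9 kcal/mol in electronic energy above the complex of the two partners at ωB97M-V/def2-TZVP//B3LYP-D3(BJ)/def2-SVP in the gas phase.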